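In `CS[C:9](=[S:2])[O:6][C:4](C)(C)[CH2:8]C1CC1`, C4 carries two methyl groups and O6 links it to C9, which also bears a methylthio group and the doubly bonded S2. Next to C4 stands C8, which carries a cyclopropyl group and H8. The step as drawn is `CS[C:9](=[S:2])[O:6][C:4](C)(C)[CH2:8]C1CC1>>CS[C:9]([SH:2])=[O:6].C[C:4](C)=[CH:8]C1CC1`. The step drawn here, read from left to right, is a Chugaev elimination. On the drawing S2-H8 forms, while C8-H8 and C4-O6 break. C8-C4 rises to a double bond, O6-C9 rises to a double bond, and C9-S2 drops to a single bond. At the transition state the reacting atoms S2, C9, O6, C4, C8 and H8 make up a ring of six atoms.

The forecaster reasoned that the two methyl groups on C4 would stabilise a partial positive charge there. It reasoned that the cyclopropyl group on C8 would stabilise the incipient double bond through conjugation. The forecaster expected these features to pull the barrier below that of a simple primary or secondary analogue. The forecaster argued that trading the thiocarbonyl for a carbonyl would be strongly favourable. It reasoned that exchanging a carbon-oxygen bond and a carbon-hydrogen bond for a sulfur-hydrogen bond and a pi bond would offset part of that gain. It concluded that the products should lie below the reactant in energy.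

The question now is how high the saddle point stands, and that answer depends on what is counted. Unless something else is named, an energy here is an electronic energy at ωB97M-V/def2-TZVP on geometries from B3LYP-D3(BJ)/def2-SVP in the gas phase and a barrier is counted from the reactant at its lowest located minimum. For this saddle point the calculation finds a barrier that comes to 32.6 kcal/mol in electronic energy above the reactant at its lowest located minimum at ωB97M-V/def2-TZVP//B3LYP-D3(BJ)/def2-SVP in the gas phase. The blind forecast of 33.0 kcal/mol for the barrier in electronic energy above the reactant at its lowest located minimum at ωB97M-V/def2-TZVP//B3LYP-D3(BJ)/def2-SVP in the gas phase was 0.4 kcal/mol too high, which counts as a hit.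

The remaining numbers describe the same saddle point in other kinds of energy. The first rung of the ladder is a barrier that comes to 28.7 kcal/mol in electronic energy with zero-point energy above the reactant at its lowest located minimum at ωB97M-V/def2-TZVP//B3LYP-D3(BJ)/def2-SVP in the gas phase. The next rung is a barrier that comes to 29.0 kcal/mol in enthalpy above the reactant at its lowest located minimum at ωB97M-V/def2-TZVP//B3LYP-D3(BJ)/def2-SVP in the gas phase. The harmonic treatment then yields a barrier that comes to 27.5 kcal/mol in free energy (harmonic, 1 atm) above the reactant at its lowest located minimum at ωB97M-V/def2-TZVP//B3LYP-D3(BJ)/def2-SVP in the gas phase. In the treatment of low modes after Grimme, each vibration's entropy lies between that of a harmonic oscillator and that of a free rotor, the softer the vibration, the closer to the rotor, while zero-point energy and enthalpy stay harmonic. That treatment gives a barrier that comes to 28.0 kcal/mol in free energy (low modes after Grimme, 1 atm) above the reactant at its lowest located minimum at ωB97M-V/def2-TZVP//B3LYP-D3(BJ)/def2-SVP in the gas phase. A change of standard state gives a barrier that comes to 27.5 kcal/mol in free energy (harmonic, 1 M) above the reactant at its lowest located minimum at ωB97M-V/def2-TZVP//B3LYP-D3(BJ)/def2-SVP in the gas phase and a barrier that comes to 28.0 kcal/mol in free energy (low modes after Grimme, 1 M) above the reactant at its lowest located minimum at ωB97M-V/def2-TZVP//B3LYP-D3(BJ)/def2-SVP in the gas phase.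

What remains is where the step leads. The path ends with a 6.5 kcal/mol reaction energy in electronic energy between the minima at the two ends of the path at ωB97M-V/def2-TZVP//B3LYP-D3(BJ)/def2-SVP in the gas phase. The geometry method yields a 4.8 kcal/mol reaction energy in electronic energy between the minima at the two ends of the path at B3LYP-D3(BJ)/def2-SVP in the gas phase. The products, once apart, show an 11.1 kcal/mol reaction energy in electronic energy between the separate, relaxed molecules of the two sides at ωB97M-V/def2-TZVP//B3LYP-D3(BJ)/def2-SVP in the gas phase. The blind forecast of -12.0 kcal/mol for the reaction energy in electronic energy between the separate, relaxed molecules of the two sides at ωB97M-V/def2-TZVP//B3LYP-D3(BJ)/def2-SVP in the gas phase was 23.1 kcal/mol too low.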